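Start with the groups on the reacting atoms in `C1CC12[CH:8]=[CH:7][CH:4]=[CH:2]2.C[C:9](c1ccccc1)=[S:6]>>C[C@@:9]1(c2ccccc2)[C@H:8]2C3(CC3)[C@H:2]([CH:4]=[CH:7]2)[S:6]1`. The diene `[CH:7]1=[CH:8]C2([CH:2]=[CH:4]1)CC2` is a five-membered carbon ring with two double bonds, C8-C7 and C4-C2, and its one saturated ring carbon is shared with a cyclopropane ring. C8 and C2 are the ends of the diene. Each carries one hydrogen, and both are bonded to that shared carbon. In the partner `C[C:9](=[S:6])c1ccccc1`, C9 carries a methyl group and a phenyl group, and S6 is bonded to C9 alone.

Which bonds must change? C8-C9 and C2-S6 form. C9-S6 drops to a single bond, as do C8-C7 and C4-C2, while C7-C4 rises to a double bond. The product thus keeps one carbon-carbon double bond, and the cyclopropane ring stays on the carbon between C8 and C2. The step drawn here, read from left to right, is a hetero-Diels-Alder reaction of a diene with a thiocarbonyl compound. At the transition state the reacting atoms form a ring of six atoms, and its shape is endo, with phenyl as the reference group.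

How high is the saddle point of this step, and what does that height depend on? Every energy needs its convention, and here the level is ωB97M-V/def2-TZVP//B3LYP-D3(BJ)/def2-SVP in the gas phase, the energies are given in electronic energy and a barrier is counted from the separated molecules, unless something else is named. The saddle point then has a barrier of 10.4 kcal/mol in electronic energy above the separated molecules at ωB97M-V/def2-TZVP//B3LYP-D3(BJ)/def2-SVP in the gas phase.

Is that the one number to quote? The two partners also form a complex, and this minimum is a starting point of its own. From there, the same saddle point has a barrier of 16.4 kcal/mol in electronic energy above the complex of the two partners at ωB97M-V/def2-TZVP//B3LYP-D3(BJ)/def2-SVP in the gas phase.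

How far apart do the two starting points lie at the level of the geometry itself? Counted from the complex of the two partners the barrier in electronic energy at B3LYP-D3(BJ)/def2-SVP in the gas phase is 8.2 kcal/mol higher than counted from the separated molecules. Keep basis-set superposition in mind: with a double-zeta basis, partners that sit close use each other's basis functions, so the complex and the saddle point both come out a few kcal/mol too low relative to the separated molecules.

Now keep the structures and change the level. What does each one give for the climb from the separated molecules? The barrier in electronic energy above the separated molecules in the gas phase, always with the saddle point and the minima on both sides as optimised at B3LYP-D3(BJ)/def2-SVP, comes to 5.7 kcal/mol at B3LYP-D3(BJ)/def2-SVP, 8.8 kcal/mol at M06-2X/6-311+G(d,p), 2.7 kcal/mol at PBE0-D3(BJ)/def2-SVP, 9.9 kcal/mol at ωB97X-D/def2-SVP and 10.4 kcal/mol at ωB97M-V/def2-TZVP.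

How does each level stand against the one that produced the geometries? For the first comparison, set against B3LYP-D3(BJ)/def2-SVP, M06-2X/6-311+G(d,p)//B3LYP-D3(BJ)/def2-SVP raises the barrier, counted from the separated molecules, by 3.1 kcal/mol; both barriers are in electronic energy in the gas phase. For the second, set against B3LYP-D3(BJ)/def2-SVP, PBE0-D3(BJ)/def2-SVP//B3LYP-D3(BJ)/def2-SVP lowers the barrier, counted from the separated molecules, by 3.0 kcal/mol; both barriers are in electronic energy in the gas phase. For the third, set against B3LYP-D3(BJ)/def2-SVP, ωB97X-D/def2-SVP//B3LYP-D3(BJ)/def2-SVP raises the barrier, counted from the separated molecules, by 4.2 kcal/mol; both barriers are in electronic energy in the gas phase.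

Where does the step lead, once both new bonds have closed the ring? The step has a -16.7 kcal/mol reaction energy in electronic energy between the minima at the two ends of the path at ωB97M-V/def2-TZVP//B3LYP-D3(BJ)/def2-SVP in the gas phase. It also has a -10.0 kcal/mol reaction energy in electronic energy between the minima at the two ends of the path at B3LYP-D3(BJ)/def2-SVP in the gas phase.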